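The diene `Cl[C:4]1=[CH:6]C[CH:3]=[CH:9]1` carries its chlorine on C4, an inner carbon of the four-carbon unit C6, C4, C9, C3, and a methylene group links the end carbons C6 and C3. The aldehydes `Fc1cc(F)cc([CH:2]=[O:8])c1` and `FC(F)[CH:2]=[O:8]` differ in one group, which stands directly on the carbonyl carbon C2: 3,5-difluorophenyl in the one, difluoromethyl in the other. C2 is thus an atom that gains a bond, and the varied group sits on a reacting atom. The 3,5-difluorophenyl member runs as `Cl[C:4]1=[CH:6]C[CH:3]=[CH:9]1.Fc1cc(F)cc([CH:2]=[O:8])c1>>Fc1cc(F)cc([C@@H:2]2[C@@H:6]3C[C@@H:3]([CH:9]=[C:4]3Cl)[O:8]2)c1`. Two bonds form, C6-C2 and C3-O8; C2-O8, C6-C4 and C9-C3 each drop to a single bond, and C4-C9 rises to a double bond. The reacting atoms form a ring of six atoms, exo in both members.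

From the structures one would expect the barrier to depend on how strongly the group on C2 pulls electron density out of that carbon. The forecaster reasoned that the two fluorines of the difluoromethyl group would pull directly through the sigma framework. It also argued that this group would offer no conjugation to lose. The aryl ring was thought to withdraw only at a distance. The forecaster expected its conjugation with the carbonyl to be partly given up on the way to the transition state. The forecaster concluded that the difluoromethyl member would have the lower barrier and that a gap of definite size would separate the two.

What follows is electronic energy at ωB97M-V/def2-TZVP on geometries from B3LYP-D3(BJ)/def2-SVP in the gas phase, with each barrier counted from the separated molecules, wherever nothing else is named. On the order of the two members, the blind forecast that the difluoromethyl member would have the lower barrier holds: the barrier in electronic energy above the separated molecules at ωB97M-V/def2-TZVP//B3LYP-D3(BJ)/def2-SVP in the gas phase for the 3,5-difluorophenyl member, 18.5 kcal/mol, is higher than that for the difluoromethyl member, 13.4 kcal/mol. In the calculation, the barrier in electronic energy above the separated molecules at ωB97M-V/def2-TZVP//B3LYP-D3(BJ)/def2-SVP in the gas phase of the 3,5-difluorophenyl member lies 5.1 kcal/mol above that of the difluoromethyl member. For the size of that gap, the blind forecast of 3.0 kcal/mol for the gap by which the difluoromethyl member would lie below the other, both barriers taken in electronic energy above the separated molecules at ωB97M-V/def2-TZVP//B3LYP-D3(BJ)/def2-SVP in the gas phase, came out 2.1 kcal/mol too small.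

What do the two transition states show? The changed group stands on C2. The bond to ask about now is C6-C2. C6-C2 at the transition state of the 3,5-difluorophenyl member, 1.96 Å, is longer than that bond at the transition state of the difluoromethyl member, 1.91 Å. By bond order is meant the Wiberg bond order in the IAO basis, at B3LYP-D3(BJ)/def2-SVP. With that measure, the share of its change in bond order that C6-C2 has made at the transition state of the difluoromethyl member, 54%, and that at the transition state of the 3,5-difluorophenyl member, 55%, are about the same.

The oxygen O8 closes the other new bond, C3-O8. C3-O8 at the transition state of the difluoromethyl member, 2.23 Å, is longer than that bond at the transition state of the 3,5-difluorophenyl member, 2.06 Å. In bond order, the share of its change in bond order that C3-O8 has made at the transition state of the difluoromethyl member, 28%, is smaller than that at the transition state of the 3,5-difluorophenyl member, 39%. Within each member the two new bonds stand as follows: C6-C2 is further along than C3-O8 at the transition state of the difluoromethyl member, and C6-C2 is further along than C3-O8 at the transition state of the 3,5-difluorophenyl member. Along the path, the transition state is central in both members.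

The step ends at the products `Fc1cc(F)cc([C@H]2O[C@@H]3C=C(Cl)[C@H]2C3)c1` and `FC(F)[C@@H]1O[C@H]2C=C(Cl)[C@@H]1C2`, and there the reaction energy in electronic energy between the separate, relaxed molecules of the two sides at ωB97M-V/def2-TZVP//B3LYP-D3(BJ)/def2-SVP in the gas phase for the 3,5-difluorophenyl member, -11.5 kcal/mol, is higher than that for the difluoromethyl member, -18.7 kcal/mol. A second pair of barriers completes the energies: the barrier in electronic energy above the separated molecules at B3LYP-D3(BJ)/def2-SVP in the gas phase for the difluoromethyl member, 7.7 kcal/mol, is lower than that for the 3,5-difluorophenyl member, 15.4 kcal/mol.

How does the C3-O8 distance at the transition state go with the barrier in this pair?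

In this pair the lower barrier in electronic energy above the separated molecules at ωB97M-V/def2-TZVP//B3LYP-D3(BJ)/def2-SVP in the gas phase goes with the longer C3-O8 distance at the transition state.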